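On seeing `[CH2:5]=[NH+:7][CH2-:3].COC(=O)O[CH:2]=[C:1](C)C>>COC(=O)O[C@@H:2]1[CH2:5][NH:7][CH2:3][C:1]1(C)C`, the forecaster thought of a reactive dipole with two bare carbon ends. The step drawn here, read from left to right, is a 1,3-dipolar cycloaddition of an azomethine ylide to an alkene. Partner A is `[CH2:5]=[NH+:7][CH2-:3]`, which bears C3, C5 and N7, and partner B is `COC(=O)O[CH:2]=[C:1](C)C`, which bears C1 and C2. In partner A, N7 stands between C3 and C5, and neither carbon carries a substituent. In partner B, C2 bears the methoxycarbonyloxy group and one hydrogen, while C1 bears two methyl groups. As drawn, C5-C2 and C3-C1 form, and C5-N7 and C2-C1 each drop to a single bond, so a ring of five atoms holds C1, C2, C5, N7 and C3.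

The forecaster reasoned that a dipole with no stabilizing group should have high frontier orbitals and should be strongly nucleophilic. Partner B was thought to be an unactivated alkene, so its interaction with the dipole should be weaker than that of an electron-poor partner. The forecaster judged that the intrinsic reactivity of the bare dipole should still keep the electronic barrier low. It reasoned that the cost of bringing two molecules together should then be added to reach the free-energy barrier. The two new bonds were expected to form unevenly. The forecaster reasoned that C1 should be the harder carbon for C3 to approach, since C1 would become a quaternary center. It argued that the oxygen lone pair should enrich C1, which would be the wrong polarity for attack by a nucleophilic carbon of the dipole. C2 should be left relatively electron-poor by the donor oxygen, and it should be easier to approach with its single substituent. C5-C2 should therefore be the shorter contact at the transition state, and C3-C1 should stay at a long distance. The forecaster concluded that so reactive a dipole and an exergonic ring closure should place the transition state early on the path.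

Turning to energies, here the level is ωB97M-V/def2-TZVP//B3LYP-D3(BJ)/def2-SVP in the gas phase, energies are told in free energy (low modes after Grimme, 1 M) and a barrier is measured from the separated molecules, save where something else is named. The ring closure has a barrier that comes to 14.9 kcal/mol in free energy (low modes after Grimme, 1 M) above the separated molecules at ωB97M-V/def2-TZVP//B3LYP-D3(BJ)/def2-SVP in the gas phase. The blind forecast of 15.0 kcal/mol for the barrier in free energy (low modes after Grimme, 1 M) above the separated molecules at ωB97M-V/def2-TZVP//B3LYP-D3(BJ)/def2-SVP in the gas phase was 0.1 kcal/mol too high, which counts as a hit. The step as a whole carries a reaction energy that comes to -54.8 kcal/mol in free energy (low modes after Grimme, 1 M) between the separate, relaxed molecules of the two sides at ωB97M-V/def2-TZVP//B3LYP-D3(BJ)/def2-SVP in the gas phase.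

Next comes the geometry of the saddle point. The optimised structure has C5-C2 at 2.48 Å at the transition state. The forecast of 2.20 Å for C5-C2 was 0.28 Å too short. The other new bond appears with C3-C1 at 2.44 Å. The forecast of 2.60 Å for C3-C1 was 0.16 Å too long. C3-C1 at the transition state, 2.44 Å, is shorter than C5-C2, 2.48 Å. The finished ring has C5-C2 at 1.55 Å at the product end of the path and C3-C1 at 1.55 Å.

Bending each partner into shape has its price, and partner A takes 6.4 kcal/mol of electronic energy to distort partner A into its transition-state shape at B3LYP-D3(BJ)/def2-SVP in the gas phase. Partner B takes 7.1 kcal/mol of electronic energy to distort partner B into its transition-state shape at B3LYP-D3(BJ)/def2-SVP in the gas phase. Against these costs stands an electronic interaction energy of -13.5 kcal/mol between the two distorted partners at the transition state at B3LYP-D3(BJ)/def2-SVP in the gas phase.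

How far have the bonds come? Bond orders are Wiberg bond orders in the IAO basis and charges are IAO charges, at B3LYP-D3(BJ)/def2-SVP. The two new bonds carry a C5-C2 bond order of 0.24 at the transition state and a C3-C1 bond order of 0.25. The bonds drawn in the partners carry a C5-N7 bond order of 1.35, an N7-C3 bond order of 1.33 and a C2-C1 bond order of 1.58. Charge crosses between the molecules: partner A has given up 0.12 e of charge at the transition state, and partner B has taken up 0.12 e of charge at the transition state. The calculation places -0.40 e on C5 at the reactant end of the path and then -0.30 e on C5 at the transition state. The other carbon end of the dipole has -0.38 e on C3 at the reactant end of the path and then -0.30 e on C3 at the transition state. C5-C2 has covered 25% of the way to its product bond order, and C3-C1 has covered 26% of the way to its product bond order. On average the two forming bonds stand at 25% of their change in bond order. On where the saddle point lies along the path, the blind forecast that the transition state would be early holds: the transition state is early.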